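Student: What happens in this step, `C(#Cc1[c:7]c(c(cc1)C(=O)C)OC[CH:2]=[CH2:6])C[C@]1(C)C(C(C)=C(S1)O)=O>>C1(C)=C(S[C@@](CC#Cc2ccc(c3OC[C@@H:2]([CH2:6])[c:7]23)C(C)=O)(C)C1=O)O`?

Tutor: Start with the bonds. One bond has to form, C2-C7, and the drawing shows no bond that breaks outright. C6-C2 is a double bond in the reactant and becomes a single bond in the product. Now look at what sits on these atoms. C7 is a ring carbon that carries the unpaired electron and bears no hydrogen. One of its neighbours in the ring bears the alkyne chain, and the other bears the oxygen of the allyl ether. On the far side of that oxygen, a methylene group joins it to C2. An acetyl group stands on the next ring carbon beyond the oxygen-bearing one. C6 is the terminal methylene of the allyl group, and in the product it carries the unpaired electron. Read left to right, the step is a five-membered ring closure by an aryl radical onto an allyl group.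

That leaves three questions for you to keep in mind. How close are C2 and C7 in the transition state? How much has the C6-C2 distance changed there? And how high is the barrier?

The computed structures give C2-C7 measuring 2.37 Å at the transition state, beside C6-C2 at 1.34 Å at the saddle. For comparison, the computation returns C6-C2 of length 1.32 Å at the start of the path. Two further distances belong to the finished ring: a C2-C7 distance of 1.52 Å at the product end of the path and a C6-C2 distance of 1.49 Å at the end of the path.

Now we can turn to the energies. For these, gas-phase electronic energy is meant, counted from the minimum at the start of the path. OrbMol v2 (a neural network potential) provided energies and structures. For this ring closure the calculation returns a barrier of 2.0 kcal/mol. For the step as a whole there is a reaction energy of -38.4 kcal/mol between the two end minima. The barrier is that of one starting conformer. The potential imitates ωB97M-V with def2-TZVPD.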